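The question is which bonds change in the step `CC(=O)[N-:1][N+:7](C)=[CH2:3].C[C:2]#[CH:4]>>CC(=O)[N:1]1[N:7](C)[CH2:3][CH:4]=[C:2]1C`, and how high the barrier of this step stands.

In `[CH2:3]=[N+:7](C)[N-:1]C(C)=O`, N1 carries the acetyl group and the formal negative charge. Its neighbour N7 carries a methyl group and the formal positive charge, and it is joined by a double bond to C3, a methylene end with two hydrogens. A single bond links N1 and N7. In `[CH:4]#[C:2]C`, a triple bond joins C4 and C2; C4 is the terminal carbon and bears one hydrogen, and C2 bears a methyl group. As drawn, from left to right, this step is a 1,3-dipolar cycloaddition of an azomethine imine to an alkyne.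

The chain N1, N7, C3 has N1 and C3 as its ends and N7 in the middle, and C4 and C2 are the two carbons of the alkyne. C3-C4 forms, joining the methylene end to the terminal alkyne carbon. N1-C2 forms, joining the nitrogen with the acetyl group to the alkyne carbon with the methyl group. C3-N7 drops to a single bond. The triple bond C4-C2 becomes a double bond. The product `CC(=O)[N:1]1[C:2](C)=[CH:4][CH2:3][N:7]1C` holds a new five-membered ring of two nitrogens and three carbons. In it, C3 is a methylene group between N7 and C4, C4 keeps its one hydrogen, C2 carries its methyl group and N1, and both nitrogens are formally neutral.

Counted from the separated molecules: electronic energies, gas phase, geometries from B3LYP-D3(BJ)/def2-SVP throughout. This step's barrier is 8.8 kcal/mol at B3LYP-D3(BJ)/def2-SVP and 14.0 kcal/mol at ωB97M-V/def2-TZVP: it moves by +5.2 kcal/mol. In its class, 53 steps computed alike, the same change comes to +4.9 kcal/mol in the median and to between +4.2 kcal/mol and +6.0 kcal/mol in eight of ten: this step lies inside that span. What to allow for on a next step of this class computed alike: 1.1 kcal/mol around the barrier at B3LYP-D3(BJ)/def2-SVP with the class's median added, as in eight of ten or more of these steps. Tried on this step: 13.7 kcal/mol expected, 14.0 kcal/mol found at ωB97M-V/def2-TZVP: off by 0.3 kcal/mol, inside the allowance.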